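Student: How high is the barrier of this step, and how far does the number differ from level to level?

Tutor: Let us begin with what sits on the reacting atoms in `Clc1ccc(/[CH:5]=[S+:9]/[O-:1])cc1.Br[C:2]#[CH:4]>>Clc1ccc([C@@H:5]2[S:9][O:1][CH:4]=[C:2]2Br)cc1`. C5 carries one hydrogen and a benzene ring that bears a chlorine, and it is doubly bonded to S9. S9 carries a formal positive charge, and O1, bonded to S9, carries a formal negative one. In the second molecule C2 carries the bromine and C4 a hydrogen, with a triple bond between these two carbons.

Now read across the arrow. C5-C2 forms and O1-C4 forms, so a five-membered ring closes in the product, with S9 and O1 as neighbours in it. C5-S9 drops to a single bond, and C2-C4, triple on the left, is a double bond on the right. The step drawn here, read from left to right, is a 1,3-dipolar cycloaddition of a sulfine (a thiocarbonyl oxide) to an alkyne.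

At the saddle point the reacting atoms form a ring of five atoms: C5, C2, C4, O1 and S9. That saddle point and the minima on both sides were optimised at B3LYP-D3(BJ)/def2-SVP, and every other level here is a single point on those optimised structures. So what does each level say of the barrier and of the reaction energy? And how large is each shift against the level of the geometry?

What follows is electronic energy at B3LYP-D3(BJ)/def2-SVP in the gas phase wherever nothing else is named, with each barrier counted from the separated molecules. For the level of the geometry itself, the calculation gives a barrier in electronic energy above the separated molecules at B3LYP-D3(BJ)/def2-SVP in the gas phase that comes to 8.8 kcal/mol. Alongside it stands a -66.7 kcal/mol reaction energy in electronic energy between the separate, relaxed molecules of the two sides at B3LYP-D3(BJ)/def2-SVP in the gas phase.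

Now a second basis set, shared by two levels. One of the pair brings a barrier in electronic energy above the separated molecules at B3LYP/6-31G(d)//B3LYP-D3(BJ)/def2-SVP in the gas phase that comes to 17.1 kcal/mol. Alongside it stands a -58.9 kcal/mol reaction energy in electronic energy between the separate, relaxed molecules of the two sides at B3LYP/6-31G(d)//B3LYP-D3(BJ)/def2-SVP in the gas phase. Set against B3LYP-D3(BJ)/def2-SVP, B3LYP/6-31G(d)//B3LYP-D3(BJ)/def2-SVP raises the barrier, counted from the separated molecules, by 8.3 kcal/mol, both in electronic energy in the gas phase.

The partner on that basis set brings a barrier in electronic energy above the separated molecules at B3LYP-D3(BJ)/6-31G(d)//B3LYP-D3(BJ)/def2-SVP in the gas phase that comes to 8.5 kcal/mol. Its counterpart for the whole reaction is a -66.9 kcal/mol reaction energy in electronic energy between the separate, relaxed molecules of the two sides at B3LYP-D3(BJ)/6-31G(d)//B3LYP-D3(BJ)/def2-SVP in the gas phase. Set against B3LYP-D3(BJ)/def2-SVP, B3LYP-D3(BJ)/6-31G(d)//B3LYP-D3(BJ)/def2-SVP moves the barrier, counted from the separated molecules, by 0.3 kcal/mol, which counts as about the same, both in electronic energy in the gas phase.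

Two levels remain, and they share a third basis set. The one that keeps the name of the geometry's own method brings a barrier in electronic energy above the separated molecules at B3LYP-D3(BJ)/def2-TZVP//B3LYP-D3(BJ)/def2-SVP in the gas phase that comes to 15.9 kcal/mol. Its counterpart for the whole reaction is a -49.5 kcal/mol reaction energy in electronic energy between the separate, relaxed molecules of the two sides at B3LYP-D3(BJ)/def2-TZVP//B3LYP-D3(BJ)/def2-SVP in the gas phase. Set against B3LYP-D3(BJ)/def2-SVP, B3LYP-D3(BJ)/def2-TZVP//B3LYP-D3(BJ)/def2-SVP raises the barrier, counted from the separated molecules, by 7.1 kcal/mol, both in electronic energy in the gas phase.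

The last level on our way through brings a barrier in electronic energy above the separated molecules at ωB97X-D/def2-TZVP//B3LYP-D3(BJ)/def2-SVP in the gas phase that comes to 21.5 kcal/mol. Its counterpart for the whole reaction is a -54.1 kcal/mol reaction energy in electronic energy between the separate, relaxed molecules of the two sides at ωB97X-D/def2-TZVP//B3LYP-D3(BJ)/def2-SVP in the gas phase. Set against B3LYP-D3(BJ)/def2-SVP, ωB97X-D/def2-TZVP//B3LYP-D3(BJ)/def2-SVP raises the barrier, counted from the separated molecules, by 12.7 kcal/mol, both in electronic energy in the gas phase.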